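What does the step `C=C[C:7]#[N+:9][O-:2].CN(C)C(=O)[C:1]#[N:3]>>C=C[c:7]1[n:9][o:2][c:1](C(=O)N(C)C)[n:3]1` change between its labelled atoms, and where does its barrier stand within its class?

The step drawn here, read from left to right, is a 1,3-dipolar cycloaddition of a nitrile oxide to a cyano group.

C7-N3 and O2-C1 have to be made, and no bond of the drawing has to be broken outright. In `C=C[C:7]#[N+:9][O-:2]`, C7 carries a vinyl group and is triply bonded to N9; N9 bears the positive formal charge and is singly bonded to O2, which bears the negative one. In `CN(C)C(=O)[C:1]#[N:3]`, C1 is triply bonded to N3 and carries the dimethylamide group through that group's carbonyl carbon. The ends of the dipole are C7 and O2: the cyano group offers N3 to C7 and C1 to O2. At the saddle point, C7, N9, O2, C1 and N3 form a ring of five atoms. The product `C=C[c:7]1[n:9][o:2][c:1](C(=O)N(C)C)[n:3]1` has a new ring closed by C7-N3 and O2-C1, and it carries no formal charges: C7 now bears N3 beside N9, C1 bears O2 beside N3, and C7-N9 and N3-C1 are drawn as double bonds.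

Gas phase, electronic energies, barriers from the separated molecules; the geometries come from B3LYP-D3(BJ)/def2-SVP. This step's barrier is 6.9 kcal/mol at B3LYP-D3(BJ)/def2-SVP and 9.7 kcal/mol at B3LYP-D3(BJ)/def2-TZVP: it moves by +2.8 kcal/mol. In its class the 67 steps computed alike have a median move of +2.6 kcal/mol; between +1.9 kcal/mol and +3.4 kcal/mol fall eight of ten moves: this step lies inside that span. On a next step computed alike the B3LYP-D3(BJ)/def2-SVP barrier and the class's median together estimate the barrier that B3LYP-D3(BJ)/def2-TZVP would give, allowance 0.8 kcal/mol: for eight of ten or more of the counted steps the allowance was enough. Left as it stands, this step's 6.9 kcal/mol at B3LYP-D3(BJ)/def2-SVP lies 2.8 kcal/mol from its barrier at B3LYP-D3(BJ)/def2-TZVP; once the median is added the distance is 0.2 kcal/mol (the sum: 9.5 kcal/mol): within the allowance. This step is itself among the 67 steps counted.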